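Four bonds to hydrogen have to change in `[CH3:7][OH:8].COC[N:9]=[CH2:1]>>[CH2:7]=[O:8].COC[NH:9][CH3:1]`. H7-C1 forms and H8-N9 forms. H7-C7 breaks and O8-H8 breaks. In the same step C7-O8 rises to a double bond and C1-N9 drops to a single bond. The alcohol `[CH3:7][OH:8]` hands over H8 from O8 and H7 from C7, the imine `[CH2:1]=[N:9]COC` takes the former H8 on N9 and the former H7 on C1, and what is left is `C=O` and `CNCOC`.

The step drawn here, read from left to right, is an uncatalysed transfer of two hydrogens from an alcohol to an imine.

For anyone planning around this step, the questions are plain. How high is the climb from the two starting molecules to the saddle point? One saddle point can carry several barrier numbers: what does each one count, and how far apart do they sit? How much does the figure move with the method, and with a solvent around the molecules? And where does the path end?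

A number means something once its basis is clear. Barriers are counted from the separated molecules; unless something else is named they are given in electronic energy, in the gas phase, at ωB97M-V/def2-TZVP//B3LYP-D3(BJ)/def2-SVP. The starting figure, then, is a barrier of 29.6 kcal/mol in electronic energy above the separated molecules at ωB97M-V/def2-TZVP//B3LYP-D3(BJ)/def2-SVP in the gas phase.

Next on the ladder is zero-point energy, and with it the calculation arrives at a barrier of 28.2 kcal/mol in electronic energy with zero-point energy above the separated molecules at ωB97M-V/def2-TZVP//B3LYP-D3(BJ)/def2-SVP in the gas phase. Thermal terms take us to enthalpy, where the step shows a barrier of 27.0 kcal/mol in enthalpy above the separated molecules at ωB97M-V/def2-TZVP//B3LYP-D3(BJ)/def2-SVP in the gas phase.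

The free energy of activation is the gap in Gibbs free energy between the saddle point and the starting molecules, the quantity that enters a rate expression.

The harmonic treatment of the vibrations yields a barrier of 39.5 kcal/mol in free energy (harmonic, 1 atm) above the separated molecules at ωB97M-V/def2-TZVP//B3LYP-D3(BJ)/def2-SVP in the gas phase. Handling the low modes separately brings a barrier of 40.0 kcal/mol in free energy (low modes after Grimme, 1 atm) above the separated molecules at ωB97M-V/def2-TZVP//B3LYP-D3(BJ)/def2-SVP in the gas phase. Then comes the standard state, with a barrier of 37.6 kcal/mol in free energy (harmonic, 1 M) above the separated molecules at ωB97M-V/def2-TZVP//B3LYP-D3(BJ)/def2-SVP in the gas phase. The low-mode treatment on that same standard state brings a barrier of 38.1 kcal/mol in free energy (low modes after Grimme, 1 M) above the separated molecules at ωB97M-V/def2-TZVP//B3LYP-D3(BJ)/def2-SVP in the gas phase.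

The same ladder can be walked at the level that made the geometries. There, going from electronic energy to electronic energy with zero-point energy at B3LYP-D3(BJ)/def2-SVP in the gas phase lowers the barrier, counted from the separated molecules, by 1.4 kcal/mol. Likewise, going from electronic energy to enthalpy at B3LYP-D3(BJ)/def2-SVP in the gas phase lowers the barrier, counted from the separated molecules, by 2.6 kcal/mol. On the top rung, going from electronic energy to free energy (low modes after Grimme, 1 M) at B3LYP-D3(BJ)/def2-SVP in the gas phase raises the barrier, counted from the separated molecules, by 8.5 kcal/mol.

Now the method. The structures stay put and only the energy recipe is swapped: keeping the structures of the saddle point and of the minima on both sides as B3LYP-D3(BJ)/def2-SVP gave them, the barrier in electronic energy above the separated molecules in the gas phase is 19.0 kcal/mol at B3LYP-D3(BJ)/def2-SVP, 25.7 kcal/mol at B3LYP/6-31G(d), 26.6 kcal/mol at M06-2X/6-31G(d), 17.7 kcal/mol at PBE0-D3(BJ)/def2-SVP and 29.6 kcal/mol at ωB97M-V/def2-TZVP. Each can be set against the level that built the geometries. First, going from B3LYP-D3(BJ)/def2-SVP to B3LYP/6-31G(d)//B3LYP-D3(BJ)/def2-SVP, in electronic energy in the gas phase, raises the barrier, counted from the separated molecules, by 6.7 kcal/mol. Second, going from B3LYP-D3(BJ)/def2-SVP to M06-2X/6-31G(d)//B3LYP-D3(BJ)/def2-SVP, in electronic energy in the gas phase, raises the barrier, counted from the separated molecules, by 7.6 kcal/mol. Third, going from B3LYP-D3(BJ)/def2-SVP to PBE0-D3(BJ)/def2-SVP//B3LYP-D3(BJ)/def2-SVP, in electronic energy in the gas phase, lowers the barrier, counted from the separated molecules, by 1.3 kcal/mol.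

Last among the settings comes a solvent, treated as a continuum, with two solvents and two models making four cases. Going from the gas phase to a conductor-like polarizable continuum model of acetonitrile at B3LYP-D3(BJ)/def2-SVP, in electronic energy, raises the barrier, counted from the separated molecules, by 1.4 kcal/mol, while going from the gas phase to the SMD (solvation model based on density) continuum model of acetonitrile at B3LYP-D3(BJ)/def2-SVP, in electronic energy, moves the barrier, counted from the separated molecules, by 0.3 kcal/mol, which counts as about the same. Going from the gas phase to a conductor-like polarizable continuum model of toluene at B3LYP-D3(BJ)/def2-SVP, in electronic energy, moves the barrier, counted from the separated molecules, by 0.8 kcal/mol, which counts as about the same, while going from the gas phase to the SMD (solvation model based on density) continuum model of toluene at B3LYP-D3(BJ)/def2-SVP, in electronic energy, moves the barrier, counted from the separated molecules, by 0.4 kcal/mol, which counts as about the same.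

That leaves the end of the path. The step shows a reaction energy in electronic energy between the minima at the two ends of the path at B3LYP-D3(BJ)/def2-SVP in the gas phase that comes to -0.3 kcal/mol. The step has a reaction energy in electronic energy between the minima at the two ends of the path at ωB97M-V/def2-TZVP//B3LYP-D3(BJ)/def2-SVP in the gas phase that comes to -0.1 kcal/mol.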